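Which bonds have to be made and broken in `FC(F)[C:9]#[CH:2].C[S:3][OH:8]>>C[S@:3]([C:9](C(F)F)=[CH2:2])=[O:8]`? The step drawn here, read from left to right, is a syn addition of a sulfenic acid to an alkyne over five centres, giving the vinyl sulfoxide. Take the alkyne: what sits at its reacting atoms? C2 is a terminal carbon carrying one hydrogen, and C9 carries the difluoromethyl group. And the sulfenic acid? You find a methyl group on S3, and S3 joined to O8, which holds H8. Now the changes, atom by atom: C2-H8 forms, C9-S3 forms, and O8-H8 breaks. You also see C2-C9 drawn triple in the alkyne and double in the product. What is new in the product? C2 is a methylene end bearing two hydrogens, C9 bears S3 and the difluoromethyl group, and S3 bears the methyl group, C9 and a doubly bonded O8. Geometries from B3LYP-D3(BJ)/def2-SVP; on them electronic energies in the gas phase, barriers from the separated molecules. At M06-2X/def2-TZVP this step's barrier is 8.8 kcal/mol, at ωB97M-V/def2-TZVP 8.7 kcal/mol: a move by -0.1 kcal/mol. The median move among 338 steps of its class computed alike is -0.6 kcal/mol; the middle eight tenths reach from -1.1 kcal/mol to -0.3 kcal/mol: this step lies over the upper end of that span. The barrier at ωB97M-V/def2-TZVP of a next step computed alike is estimated by its barrier at M06-2X/def2-TZVP with the class's median added, give or take 0.5 kcal/mol: eight of ten or more of the counted steps lay inside. Left as it stands, this step's 8.8 kcal/mol at M06-2X/def2-TZVP lies 0.1 kcal/mol from its barrier at ωB97M-V/def2-TZVP; the sum comes to 8.2 kcal/mol with the median, 0.5 kcal/mol away: within the allowance; here the barrier at M06-2X/def2-TZVP taken as it is lies nearer than the sum; that allowance is the span's longer side from the median: a step can lie beyond the end nearer the median and within the allowance. This step belongs to the 338 steps counted.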